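What sits on the reacting atoms of this pair? The reaction as drawn is `C/[N+:6]([O-:5])=[CH:8]/C1CC1.COC[C:2]#[CH:1]>>COC[C:2]1=[CH:1][C@H:8](C2CC2)[N:6](C)[O:5]1`.

As drawn, from left to right, this step is a 1,3-dipolar cycloaddition of a nitrone to an alkyne.

In the nitrone, C8 carries one hydrogen and a cyclopropyl group, and a double bond joins it to N6. N6 carries a methyl group and O5, with a formal positive charge on N6 and a formal negative charge on O5. In the alkyne, C1 is the terminal carbon and carries one hydrogen, while C2 carries a methoxymethyl group.

Which bonds join the two molecules? Two bonds form. The new bond C8-C1 ties C8 to the terminal carbon, and the new bond O5-C2 ties O5 to the carbon bearing the methoxymethyl group.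

What becomes of the multiple bonds? C8-N6 drops to a single bond. C1-C2 drops to a double bond.

What does the product look like? It is a neutral ring of five atoms, with O5, C2, C1, C8 and N6 in that order. C8 is a stereocentre, drawn as one configuration.

The barriers told here are electronic energies, all at B3LYP-D3(BJ)/def2-SVP; each barrier stands above the separated molecules; the geometries are those optimised in the gas phase, and a solvent model enters by single-point energies on them. For this step the calculation gives a barrier of 6.7 kcal/mol in the gas phase and of 8.9 kcal/mol in a conductor-like polarizable continuum model of toluene, a shift of +2.2 kcal/mol with the change of medium. Looking at all 474 counted steps of this class, a median shift of +2.1 kcal/mol is found, and a span of +1.3 kcal/mol to +2.7 kcal/mol for eight of ten; this step, itself counted, lies within that span. Where a further step of this class comes in, the barrier in the conductor-like model of toluene is estimated as the one in the gas phase plus 2.1 kcal/mol; that estimate has a margin of 0.8 kcal/mol (so far does the span reach from its median); what the margin covers is the shift's spread among the counted steps, not a model's error. Taking this step as the case, 6.7 kcal/mol plus 2.1 kcal/mol is 8.8 kcal/mol; computed in the conductor-like model of toluene, the barrier is 8.9 kcal/mol; the two lie 0.1 kcal/mol apart, inside the margin; the barrier in the gas phase, left as it is, lies 2.2 kcal/mol from the value computed in the conductor-like model of toluene.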